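Which bonds have to be made and broken in `N#Cc1cccc(C[CH2:9][C:5](=O)[CH:2]=[N+:4]=[N-:8])c1>>N#Cc1cccc(C[CH2:9][CH:2]=[C:5]=O)c1.[N:4]#[N:8]`, and what barrier does this step carry?

As drawn, from left to right, this step is a Wolff rearrangement.

C9-C2 has to form, and C9-C5 and C2-N4 have to break: one new bond and two lost ones. C5-C2 and N4-N8 change their order in the same step.

The reactant is a diazo ketone, and its labelled atoms form an unbranched run: C9, C5, C2, N4, N8. C5 is the carbonyl carbon, with a double bond to its oxygen and single bonds to C9 and C2. C2 is the diazo carbon. It carries one hydrogen and is joined to N4 by a double bond. N4 bears the formal positive charge. The terminal N8, joined to N4 by a double bond, bears the formal negative charge, and the molecule as a whole is neutral. C9 is a methylene carbon whose other carbon neighbour is an unlabelled methylene. That unlabelled methylene stands on a benzene ring, and the ring carries a cyano group meta to this chain. None of the bonds of the ring or the cyano group changes, and C9 keeps its two hydrogens and its bond to the unlabelled methylene.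

C9 has to exchange its carbon partner, C5, for C2, while C2 gives up N4. The new product is a ketene: C2 bears C9 and its hydrogen, C5-C2 rises to a double bond, and C5 keeps its double bond to oxygen. N4 and N8 leave as neutral dinitrogen, with N4-N8 now a triple bond.

Both barriers are electronic energies in the gas phase, counted from the reactant at its lowest located minimum, on geometries from B3LYP-D3(BJ)/def2-SVP.

At B3LYP-D3(BJ)/def2-SVP this step's barrier is 44.2 kcal/mol, at ωB97M-V/def2-TZVP 35.1 kcal/mol: a move by -9.1 kcal/mol.

Eight of ten of the 101 steps of its class computed alike show a move between -11.1 kcal/mol and -8.2 kcal/mol, with a median of -10.2 kcal/mol: this step lies inside that span.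

In eight of ten or more of these steps the class's median, added to the barrier at B3LYP-D3(BJ)/def2-SVP, gave the barrier at ωB97M-V/def2-TZVP to within 2.0 kcal/mol: on a next step of the class computed alike allow for that much.

On this step itself 44.2 kcal/mol with the median added gives 34.0 kcal/mol, 1.1 kcal/mol from the 35.1 kcal/mol at ωB97M-V/def2-TZVP: within that allowance; taken as it is, the barrier at B3LYP-D3(BJ)/def2-SVP misses that at ωB97M-V/def2-TZVP by 9.1 kcal/mol; this step is itself among the 101 steps counted.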